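How high is the barrier of this step, and how far does that number differ from one level of theory to the next?

Let us begin with what is drawn: `COC(=O)[C:2](C#N)=[N+:9]=[N-:5].c1csc([C:7]#[CH:8])c1>>COC(=O)[C@@:2]1(C#N)[N:9]=[N:5][CH:8]=[C:7]1c1cccs1`. On the left, C2 carries a methyl ester group and a cyano group, and it is double-bonded to N9, which is joined to the terminal N5. In the alkyne, C7 carries the thiophene ring, and C8 is the terminal carbon with its hydrogen. On the right, C2-C7 and N5-C8 are new bonds, so a five-membered ring closes through C2, N9, N5, C8 and C7. C2-N9 drops to a single bond, and C7-C8, a triple bond on the left, is a double bond on the right.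

The step drawn here, read from left to right, is a 1,3-dipolar cycloaddition of a diazo compound to an alkyne.

The saddle point and the minima on both sides were optimised at B3LYP-D3(BJ)/def2-SVP in the gas phase, and every other level here is a single point on those geometries. At the saddle point, the reacting atoms form a ring of five atoms.

Two questions are open. How high is this saddle point? And what does each level give for the barrier and for the reaction energy?

Energies are given in electronic energy at B3LYP-D3(BJ)/def2-SVP in the gas phase and a barrier is counted from the separated molecules, unless something else is named. On this footing, the step has a barrier of 13.7 kcal/mol at B3LYP-D3(BJ)/def2-SVP in the gas phase, in electronic energy, above the separated molecules. The reaction comes out with a reaction energy of -43.0 kcal/mol at B3LYP-D3(BJ)/def2-SVP in the gas phase, in electronic energy, between the separate, relaxed molecules of the two sides.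

Two further levels keep this functional and change the basis set. We start with B3LYP-D3(BJ)/6-31G(d). The saddle point now stands at a barrier of 11.9 kcal/mol at B3LYP-D3(BJ)/6-31G(d)//B3LYP-D3(BJ)/def2-SVP in the gas phase, in electronic energy, above the separated molecules. The reaction has a reaction energy of -47.1 kcal/mol at B3LYP-D3(BJ)/6-31G(d)//B3LYP-D3(BJ)/def2-SVP in the gas phase, in electronic energy, between the separate, relaxed molecules of the two sides. With B3LYP-D3(BJ)/def2-SVP as the reference, B3LYP-D3(BJ)/6-31G(d)//B3LYP-D3(BJ)/def2-SVP gives a barrier, counted from the separated molecules, that is 1.8 kcal/mol lower, in electronic energy in the gas phase.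

Then comes B3LYP-D3(BJ)/def2-TZVP. Here the step has a barrier of 17.6 kcal/mol at B3LYP-D3(BJ)/def2-TZVP//B3LYP-D3(BJ)/def2-SVP in the gas phase, in electronic energy, above the separated molecules. For the reaction, the calculation finds a reaction energy of -37.0 kcal/mol at B3LYP-D3(BJ)/def2-TZVP//B3LYP-D3(BJ)/def2-SVP in the gas phase, in electronic energy, between the separate, relaxed molecules of the two sides. With B3LYP-D3(BJ)/def2-SVP as the reference, B3LYP-D3(BJ)/def2-TZVP//B3LYP-D3(BJ)/def2-SVP gives a barrier, counted from the separated molecules, that is 3.9 kcal/mol higher, in electronic energy in the gas phase.

Now we change the functional. PBE0-D3(BJ)/def2-SVP keeps the basis set of the geometry's level. The step has a barrier of 13.9 kcal/mol at PBE0-D3(BJ)/def2-SVP//B3LYP-D3(BJ)/def2-SVP in the gas phase, in electronic energy, above the separated molecules. The reaction comes with a reaction energy of -50.7 kcal/mol at PBE0-D3(BJ)/def2-SVP//B3LYP-D3(BJ)/def2-SVP in the gas phase, in electronic energy, between the separate, relaxed molecules of the two sides. With B3LYP-D3(BJ)/def2-SVP as the reference, PBE0-D3(BJ)/def2-SVP//B3LYP-D3(BJ)/def2-SVP moves the barrier, counted from the separated molecules, by no more than 0.2 kcal/mol, in electronic energy in the gas phase: the two values count as about the same.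

M06-2X/6-31G(d) pairs another functional with the basis set of B3LYP-D3(BJ)/6-31G(d). The saddle point stands at a barrier of 19.0 kcal/mol at M06-2X/6-31G(d)//B3LYP-D3(BJ)/def2-SVP in the gas phase, in electronic energy, above the separated molecules. The reaction has a reaction energy of -46.7 kcal/mol at M06-2X/6-31G(d)//B3LYP-D3(BJ)/def2-SVP in the gas phase, in electronic energy, between the separate, relaxed molecules of the two sides. With B3LYP-D3(BJ)/def2-SVP as the reference, M06-2X/6-31G(d)//B3LYP-D3(BJ)/def2-SVP gives a barrier, counted from the separated molecules, that is 5.3 kcal/mol higher, in electronic energy in the gas phase.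

One level remains. The step has a barrier of 23.6 kcal/mol at ωB97X-D/def2-TZVP//B3LYP-D3(BJ)/def2-SVP in the gas phase, in electronic energy, above the separated molecules. The reaction comes with a reaction energy of -41.2 kcal/mol at ωB97X-D/def2-TZVP//B3LYP-D3(BJ)/def2-SVP in the gas phase, in electronic energy, between the separate, relaxed molecules of the two sides. With B3LYP-D3(BJ)/def2-SVP as the reference, ωB97X-D/def2-TZVP//B3LYP-D3(BJ)/def2-SVP gives a barrier, counted from the separated molecules, that is 9.9 kcal/mol higher, in electronic energy in the gas phase.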